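The question: how does the step `C=NC(O)[N:5]=[CH2:4].C[OH:9]>>C=NC(O)[N:5]([O:9]C)[CH3:4]` run from its reactant end to its product end?

On the left, C4 is a methylene end, joined by a double bond to N5. N5 is also bonded to a carbon that bears a hydroxyl group and a second nitrogen, and that second nitrogen carries a methylene group of its own through another double bond. The partner `C[OH:9]` has a methyl group and H9 on O9. On the right, N5 bears O9, and O9 keeps its methyl group. C4 carries two hydrogens on the left and three on the right, the former H9 being the new one. N5 carries no hydrogen on either side.

Reading the two sides against each other, C4-H9 and N5-O9 form, O9-H9 breaks, and C4-N5 drops to a single bond. The two new bonds land on the two ends of the same double bond: the oxygen of the partner goes to the nitrogen, its hydrogen to the carbon. At the transition state, C4, N5, O9 and H9 form a ring of four atoms.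

From here on the account needs numbers. The level is B3LYP-D3(BJ)/def2-SVP in the gas phase and the energies are given in electronic energy, unless something else is named; a barrier is counted from the complex of the two partners. Further, by bond order is meant the Wiberg bond order in the IAO basis.

The bonds to look at are C4-H9, N5-O9 and O9-H9. 2% into the stretch of the path in which the bonds change, the electronic energy at B3LYP-D3(BJ)/def2-SVP in the gas phase stands at 54.3 kcal/mol above the complex of the two partners; C4-H9 is 1.65 Å long (bond order 0.10), N5-O9 is 2.10 Å long (0.14), O9-H9 is 1.02 Å long (0.74).

Where does the transition state lie? The transition state lies at 22% of the stretch of the path in which the bonds change.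

How high is the barrier? The calculation gives a barrier of 80.6 kcal/mol in electronic energy above the complex of the two partners at B3LYP-D3(BJ)/def2-SVP in the gas phase. Beside it stands a barrier of 85.6 kcal/mol in electronic energy above the complex of the two partners at ωB97M-V/def2-TZVP//B3LYP-D3(BJ)/def2-SVP in the gas phase.

How far have the bonds come at the transition state? The three forming and breaking bonds have made 59% of their change in bond order at the transition state, on average: by that measure (under 40% early, over 60% late) it is central; where it lies on the way, in per cent of the stretch, is another measure. The path has a single stage.

The three bonds C4-H9, N5-O9 and O9-H9 are now read again on the product side of the transition state. 73% into the stretch of the path in which the bonds change, the electronic energy at B3LYP-D3(BJ)/def2-SVP in the gas phase stands at 63.7 kcal/mol above the complex of the two partners; C4-H9 is 1.10 Å long (bond order 0.90), N5-O9 is 1.79 Å long (0.78), O9-H9 is 1.97 Å long (0.05). At 73% of that stretch the path is not yet at its end: the energy there lies 38.0 kcal/mol above the minimum at the product end of the path. The step comes out with a reaction energy in electronic energy between the minima at the two ends of the path at B3LYP-D3(BJ)/def2-SVP in the gas phase that comes to 25.7 kcal/mol.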